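Notes for later, one step only. As drawn: `c1cc(ccc1C#N)Cn1cncc1C[N:9]1[C@@H](c2ccccc2)CCN(CC1)C(c1c(cc(cc1)Cl)Cl)=O.C=C[CH2:7][Br:3]>>C=C[CH2:7][N@+:9]1(Cc2cncn2Cc2ccc(C#N)cc2)CCN(C(=O)c2ccc(Cl)cc2Cl)CC[C@@H]1c1ccccc1.[Br-:3]`.

Neighbours of the reacting atoms come before anything else. N9 sits in the substrate's ring and carries three carbons: the ring methylene, the ring carbon bearing the phenyl group, and the methylene that links it to the imidazole ring. The substrate's ring has seven members and a second nitrogen, which bears the dichlorobenzoyl group. C7 in the allyl bromide is a methylene with Br3 on one side and the vinyl group on the other. Comparing the two sides of the equation, N9-C7 forms and C7-Br3 breaks. In the product N9 has four carbons and a formal positive charge, and Br3 is bromide. The drawing shows a displacement of halide from an alkyl halide by a tertiary amine.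

Open questions: how long are the two changing bonds at the transition state, how far has each one changed, which partner gives electrons, and how high is the barrier?

Lengths come next. The computed saddle point shows an N9-C7 separation of 2.08 Å and C7-Br3 at 2.57 Å in the transition state. For scale, the calculation shows C7-Br3 at 1.96 Å at the reactant end of the path and an N9-C7 distance of 1.52 Å at the product end of the path.

How far has each bond changed? GFN2-xTB provided the Wiberg bond orders and the charges. On that scheme the computation shows an N9-C7 bond order of 0.31 at the saddle and a C7-Br3 bond order of 0.46.

Which partner gives electrons? In the computed structure, the substrate has given up charge at the transition state, and the allyl bromide has taken up charge at the saddle point.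

Now the energy. The zero is the separated molecules, with gas-phase electronic energy, where nothing else is named. Energies and coordinates come from OrbMol v2, a neural network potential. For this step the computation shows a barrier that comes to 22.4 kcal/mol. The barrier rests on one starting conformer. The potential was trained to match ωB97M-V with def2-TZVPD.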